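What is the barrier of this step, and how much does it depend on the kind of calculation behind it?

Start with what sits at the reacting atoms in the step as drawn, `C[Si:4](C)(C)[CH2:8][C:5](c1ccccc1Cl)=[O:6]>>C[Si:4](C)(C)[O:6][C:5](c1ccccc1Cl)=[CH2:8]`: a trimethylsilyl group on the methylene carbon C8, and a carbonyl group at C5, right beside it. As drawn, from left to right, this step is a 1,3-shift of a silyl group from carbon to oxygen.

Let us go through the reactant atom by atom. It is a ketone. Its carbonyl carbon C5 has three partners: the oxygen O6 through a double bond, the methylene carbon C8, and an aromatic ring. That ring is a benzene ring of six carbons, with a chlorine atom on the ring carbon adjacent to the one attached to C5. C8 bears two hydrogens besides its bonds to C5 and to silicon. Si4 bears three methyl groups and C8, which gives silicon four carbon neighbours. O6 is bonded to C5 alone. Both structures are neutral, and no atom in them carries a formal charge.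

Now compare the two sides. Si4-C8 breaks, and the new bond Si4-O6 forms. C8-C5 rises to a double bond, and C5-O6 drops to a single bond. The product is a silyl enol ether with a methylene end at C8. The aromatic ring, its chlorine and the three methyl groups on Si4 stand in the product as they stand in the reactant.

On geometries from B3LYP-D3(BJ)/def2-SVP throughout: electronic energies in the gas phase, with barriers from the reactant at its lowest located minimum. At B3LYP-D3(BJ)/def2-SVP this step's barrier is 33.8 kcal/mol, at B3LYP-D3(BJ)/def2-TZVP 32.1 kcal/mol: a move by -1.7 kcal/mol. The 83 steps of its class computed alike show -1.6 kcal/mol in the median for that change, eight of ten between -2.1 kcal/mol and -1.2 kcal/mol: this step lies inside that span. In eight of ten or more of these steps the class's median, added to the barrier at B3LYP-D3(BJ)/def2-SVP, gave the barrier at B3LYP-D3(BJ)/def2-TZVP to within 0.5 kcal/mol: on a next step of the class computed alike allow for that much. On this step itself 33.8 kcal/mol with the median added gives 32.2 kcal/mol, 0.1 kcal/mol from the 32.1 kcal/mol at B3LYP-D3(BJ)/def2-TZVP: within that allowance; with nothing added the two barriers lie 1.7 kcal/mol apart; this step is one of the 83 steps counted.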